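Notes on the pair. Start from the drawings: the chloro member is `[CH2:9]=[C:6](C)[O:4][CH2:5]/[CH:2]=[CH:3]/Cl` and the cyano member is `[CH2:9]=[C:6](C)[O:4][CH2:5]/[CH:2]=[CH:3]/C#N`. Both have an isopropenyl group on O4 and an allyl chain running from C5 through C2 to C3. The one change is the group on C3: a chlorine in one member, a cyano group in the other. C3 is itself a reacting atom: it gains a bond to C9, the methylene end of the isopropenyl group. In the step C9-C3 forms and O4-C5 breaks. C6-O4 rises to a double bond, and C5-C2 rises to a double bond too. C9-C6 drops to a single bond, and so does C2-C3. The reacting atoms form a ring of six atoms at the transition state, a chair in both members. The products are `C=C[C@@H](Cl)CC(C)=O` and `C=C[C@@H](C#N)CC(C)=O`.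

From the structures alone, the forecaster reasoned that O4 would push density into C9 and that C9 would attack C3 as a nucleophilic carbon. Any group on C3 able to take up negative charge should then lower the barrier. The cyano group was expected to do this through induction and conjugation. The forecaster thought the loss of conjugation at a tetrahedral C3 would offset only part of that gain. The forecaster judged that the chloro group would have a roughly neutral net effect. It concluded that the cyano member would have the lower barrier, and it guessed a definite size for the gap.

Energies are given in electronic energy at ωB97M-V/def2-TZVP//B3LYP-D3(BJ)/def2-SVP in the gas phase, unless something else is named, and a barrier is counted from the reactant at its lowest located minimum. The blind forecast that the cyano member would have the lower barrier does not hold: the barrier in electronic energy above the reactant at its lowest located minimum at ωB97M-V/def2-TZVP//B3LYP-D3(BJ)/def2-SVP in the gas phase for the cyano member, 35.0 kcal/mol, is higher than that for the chloro member, 33.8 kcal/mol. Member against member, the barrier in electronic energy above the reactant at its lowest located minimum at ωB97M-V/def2-TZVP//B3LYP-D3(BJ)/def2-SVP in the gas phase of the cyano member lies 1.2 kcal/mol above that of the chloro member. On the margin, the blind forecast of 2.5 kcal/mol for the gap by which the cyano member would lie below the other, both barriers taken in electronic energy above the reactant at its lowest located minimum at ωB97M-V/def2-TZVP//B3LYP-D3(BJ)/def2-SVP in the gas phase, came out 3.7 kcal/mol too large.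

Now each transition state, with the two bonds taken one at a time. The charges are IAO charges and the bond orders are of Wiberg's kind, in the IAO basis, at B3LYP-D3(BJ)/def2-SVP. The group stands on C3. The next bond to ask about is C9-C3. The chloro member has a C9-C3 distance of 2.31 Å at the transition state of the chloro member, and the cyano member has a C9-C3 distance of 2.34 Å at the transition state of the cyano member. Then O4-C5, the bond that breaks. The two members are about the same in the O4-C5 distance, the charge on C9, the charge on O4 and the charge on C5, all at the transition state.

How evenly do the two bonds change? At the transition state of the chloro member, C9-C3 is less advanced than O4-C5, and O4-C5 is further along than C9-C3 at the transition state of the cyano member. Back at C3, the atom that carries the group, the charge on C3 at the transition state of the cyano member, -0.13 e, is more negative than that at the transition state of the chloro member, -0.09 e. Along the path, the transition state is central in both members. For where the step ends, the reaction energy in electronic energy between the separate, relaxed molecules of the two sides at ωB97M-V/def2-TZVP//B3LYP-D3(BJ)/def2-SVP in the gas phase for the cyano member, -17.6 kcal/mol, is higher than that for the chloro member, -20.1 kcal/mol.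

Last look at the barriers, this time with the functional of the geometries. The chloro member comes to a barrier of 28.5 kcal/mol in electronic energy above the reactant at its lowest located minimum at B3LYP-D3(BJ)/def2-SVP in the gas phase for the chloro member. The cyano member comes to a barrier of 29.5 kcal/mol in electronic energy above the reactant at its lowest located minimum at B3LYP-D3(BJ)/def2-SVP in the gas phase for the cyano member.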